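`CC(=O)[C:8](=[CH2:2])[CH2:1][O:5][S@:4](=O)C(C)(C)C`

In the reactant, C1 is a methylene carrying O5, and O5 is joined to S4, which bears a tert-butyl group and a further oxygen. C1 is also attached to C8, which holds an acetyl group and the double bond to the terminal methylene C2. The reaction as drawn is `CC(=O)[C:8](=[CH2:2])[CH2:1][O:5][S@:4](=O)C(C)(C)C>>CC(=O)[C:8]([CH2:2][S:4](=O)(C(C)(C)C)=[O:5])=[CH2:1]`. As drawn, from left to right, this step is a [2,3] rearrangement of an allyl sulfinate to an allyl sulfone. The new bond C2-S4 forms and C1-O5 breaks. On the drawn structures, C8-C1 rises to a double bond, C2-C8 drops to a single bond and O5-S4 gains double-bond character. In the product, S4 carries both oxygens, the tert-butyl group and C2.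

How long are the forming and breaking bonds at the saddle point, and how far has each come? Where between reactant and product does that structure lie? Does charge shift between S4 and O5? The bond orders are of Wiberg's kind, in the IAO basis and the charges are IAO charges, at B3LYP-D3(BJ)/def2-SVP. The reacting atoms form a ring of five atoms, with C2-S4 at 2.43 Å and C1-O5 at 1.93 Å at the transition state. The minima on either side have C1-O5 measuring 1.43 Å at the reactant end of the path and C2-S4 measuring 1.84 Å at the product end of the path. C2-S4 has covered 39% of the way to its product bond order at the transition state, and C1-O5 has covered 53% of the way to its product bond order. On average the two forming and breaking bonds stand at 46% of their change in bond order; this is a central transition state. The calculation places a charge of 1.18 e on S4 at the reactant end of the path and a charge of 1.41 e on S4 at the transition state. Beside these stand a charge of -0.57 e on O5 at the reactant end of the path and a charge of -0.73 e on O5 at the transition state.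

How high is the climb to this structure? The level is ωB97M-V/def2-TZVP//B3LYP-D3(BJ)/def2-SVP in the gas phase, the energies are given in electronic energy and a barrier is counted from the minimum at the reactant end of the path, unless something else is named. The step has a barrier of 29.9 kcal/mol at ωB97M-V/def2-TZVP//B3LYP-D3(BJ)/def2-SVP in the gas phase, in electronic energy, above the minimum at the reactant end of the path. Where does the step end? It ends with a reaction energy of -13.2 kcal/mol at ωB97M-V/def2-TZVP//B3LYP-D3(BJ)/def2-SVP in the gas phase, in electronic energy, between the minima at the two ends of the path.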